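Frontier orbitals open the analysis of this step, in which partner A is `CC(=O)[C:9]#[N+:4][S-:5]`, which bears N4, S5 and C9, and partner B is `C[C:1](C)=[N:7]CC#N`, which bears C1 and N7. Partner A has the HOMO of partner A at -6.5 eV at B3LYP-D3(BJ)/def2-SVP and the LUMO of partner A at -2.7 eV at B3LYP-D3(BJ)/def2-SVP. Partner B has the HOMO of partner B at -7.1 eV at B3LYP-D3(BJ)/def2-SVP and the LUMO of partner B at -0.6 eV at B3LYP-D3(BJ)/def2-SVP. Of the two ways to pair a filled orbital with an empty one, the gap from the HOMO of partner A to the LUMO of partner B at B3LYP-D3(BJ)/def2-SVP, 5.9 eV, is larger than the gap from the HOMO of partner B to the LUMO of partner A at B3LYP-D3(BJ)/def2-SVP, 4.4 eV.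

The reaction as drawn is `CC(=O)[C:9]#[N+:4][S-:5].C[C:1](C)=[N:7]CC#N>>CC(=O)[C:9]1=[N:4][S:5][N:7](CC#N)[C:1]1(C)C`. As drawn, from left to right, this step is a 1,3-dipolar cycloaddition of a nitrile sulfide to an imine. This way round is computed here as a rival to the other one; whether partners of these two kinds take it in an experiment is not said here.

Reading the structures, two bonds form: C9-C1 and S5-N7. C9-N4 is drawn triple in partner A and double in the product. C1-N7 drops to a single bond. The product holds a five-membered ring. The acetyl group stands on C9, two methyl groups stand on C1, and the cyanomethyl group stands on N7. Partner A is drawn with a positive formal charge on N4 and a negative one on S5. Do the bonds change in a single stretch of the path or in separate stages, and how far has each come at the saddle point?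

The charges are IAO charges and the bond orders are of Wiberg's kind, in the IAO basis, at B3LYP-D3(BJ)/def2-SVP. Along the path the bonds change in one stage. The optimised saddle point has a single imaginary frequency of 410i cm-1. Its geometry has C9-C1 at 2.09 Å and S5-N7 at 2.52 Å at the transition state. Against these distances stand C9-C1 at 1.55 Å at the product end of the path and S5-N7 at 1.75 Å. Which bond carries the motion across the saddle point? Of the stretching of the two forming bonds in the imaginary mode, C9-C1 makes up 84%. The new bonds carry a bond order of 0.37 for C9-C1 at the transition state and a bond order of 0.30 for S5-N7, and the two multiple bonds of the partners carry a bond order of 2.02 for C9-N4 and a bond order of 1.50 for C1-N7. How far does that place each new bond along its way? C9-C1 has made 40% of its change in bond order, and S5-N7 has made 32% of its change in bond order. On average the two forming bonds stand at 36% of their change in bond order, and the saddle point is early.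

Which partner gives electrons on the way to this point? In the calculation, partner A has given up 0.06 e of charge at the transition state, and partner B has taken up 0.06 e of charge at the transition state. The sulfur end of partner A carries -0.01 e on S5 at the reactant end of the path, and then 0.20 e on S5 at the transition state.

The energies come next, and unless something else is named, an energy here is an electronic energy at ωB97M-V/def2-TZVP on geometries from B3LYP-D3(BJ)/def2-SVP in the gas phase, and a barrier is counted from the complex of the two partners. What does it cost to bend each partner into shape? The electronic distortion energy of partner B at B3LYP-D3(BJ)/def2-SVP in the gas phase, 11.6 kcal/mol, is smaller than that of partner A, 22.6 kcal/mol. Against that cost stands an electronic interaction energy of -26.7 kcal/mol between the two distorted partners at the transition state at B3LYP-D3(BJ)/def2-SVP in the gas phase. How high is the climb from the complex? The step has a 22.6 kcal/mol barrier in electronic energy above the complex of the two partners at ωB97M-V/def2-TZVP//B3LYP-D3(BJ)/def2-SVP in the gas phase. Where does the step end? It closes with a reaction energy in electronic energy between the minima at the two ends of the path at ωB97M-V/def2-TZVP//B3LYP-D3(BJ)/def2-SVP in the gas phase that comes to -32.3 kcal/mol.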